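Which groups sit on and next to the reacting atoms as drawn? The reaction is `C[C:6]#[N+:9][C-:1](c1c(F)c(F)c(F)c(F)c1F)[CH:2]=[C:4](C)[CH3:8]>>C/[CH:6]=[N:9]/[C:1](c1c(F)c(F)c(F)c(F)c1F)=[CH:2]\[C:4](C)=[CH2:8]`. The step drawn here, read from left to right, is a [1,6] shift of hydrogen from a methyl group, cis to the dipole on the far carbon of the vinyl group, to the nitrile carbon of a C-vinyl nitrile ylide, giving a 2-azatriene.

In the reactant, C6 carries a methyl group and is triply bonded to N9, which bears the formal positive charge. C1 bears the formal negative charge and carries a pentafluorophenyl group. It is also bonded to N9 and to C2, which holds one hydrogen and is double-bonded to C4. C4 carries two methyl groups. One of these has C8 as its carbon, and H8 is one of the three hydrogens on C8.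

Where does the hydrogen go? H8 passes from C8 to C6: the H8-C8 bond breaks and the H8-C6 bond forms. In the product, C6 carries the former H8 beside its methyl group.

Which drawn carbon-carbon bonds change along the chain? C8-C4 rises to a double bond, with C8 as a methylene end. C4-C2 drops to a single bond, and C2-C1 rises to a double bond.

What becomes of the triple bond and the formal charges? The triple bond at C6 is drawn as a double bond in the product, and neither N9 nor C1 bears a formal charge there. Double and single bonds alternate along the product's chain from C6 to C8.

All barriers rest on electronic energies from B3LYP-D3(BJ)/def2-SVP; the zero of every barrier is the reactant at its lowest located minimum; the structures are the gas-phase ones throughout, and a solvent model is laid on them in single-point calculations. For this step the calculation gives a barrier of 12.3 kcal/mol in a conductor-like polarizable continuum model of acetonitrile and of 12.8 kcal/mol in the SMD (solvation model based on density) continuum model of acetonitrile, a shift of +0.5 kcal/mol with the change of model. Taking the 166 counted steps of the class together, a median shift of +0.6 kcal/mol is found, and a span of +0.5 kcal/mol to +0.8 kcal/mol for eight of ten; this step belongs to those counted and lies at the lower edge of that span. Should a further step of the class come up, to get the barrier in the SMD model of acetonitrile, add 0.6 kcal/mol to the one in the conductor-like model of acetonitrile; the margin on that is 0.2 kcal/mol, the farthest that the span runs from its median; the margin takes up the spread of the shift: how near a continuum model comes to a real solvent is another matter. Carried out on this step, the rule gives 12.3 kcal/mol plus 0.6 kcal/mol, that is 12.9 kcal/mol; computed in the SMD model of acetonitrile, the barrier is 12.8 kcal/mol, a distance of 0.1 kcal/mol, inside the margin; without the 0.6 kcal/mol of the rule the gap is 0.5 kcal/mol.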